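The forecaster saw the drawn reaction and the bonds that change, and it saw no number from the calculation: `c1cc(cc(Cl)c1Cl)[C@@H]1C[C@@H](CC(O)=O)[N:1](C[C@H]1NC(c1cc(c(o1)Cl)-c1n(C)ncc1Cl)=O)CCC[CH2:2][Br:5]>>Clc1c(Cl)cc([C@@H]2C[C@@H](CC(=O)O)[N+:1]3([CH2:2]CCC3)C[C@H]2NC(=O)c2oc(c(-c3n(C)ncc3Cl)c2)Cl)cc1.[Br-:5]`.

As drawn, the step is a ring closure in which an amine expels bromide from its own chain.

The reactant holds a six-membered ring with one nitrogen in it. That nitrogen is N1, and it carries a chain of four carbons whose terminal carbon is C2, and C2 bears Br5. The carbon beside N1 carries a carboxylic acid side chain, and another ring carbon bears an amide nitrogen. N1-C2 forms and C2-Br5 breaks, so N1 bears a positive charge in the product. The product holds a new ring of five atoms, and bromide stands apart as an anion.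

What should the barrier and the two lengths be? The forecaster reasoned that turning a neutral molecule into a cation and an anion would be costly. It expected a strongly polar transition state, with the carbon-bromine bond well stretched and the new bond fairly advanced. The forecaster thought that the short tether would bend the line of attack and add to the barrier. It expected the substituents around N1 to slow the attack and keep the forming bond a little long.

The forecaster argued that the acid proton and the amide hydrogen could reach the departing bromide and stabilise its growing negative charge. That internal help should bring the barrier well below that of a bare amine with an alkyl bromide. The forecaster inferred one value for the barrier and one length each for N1-C2 and C2-Br5.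

How high is the barrier? A neural network potential named OrbMol v2 provided both geometries and energies. Counting starts at the reactant-side minimum, in gas-phase free energy (1 atm, 298 K, low modes after Grimme), if nothing else is said. For the step as a whole, the calculation finds a -6.2 kcal/mol reaction energy from one end of the path to the other, where the products stay together as an ion pair. The climb comes out as a 28.7 kcal/mol barrier. The blind guess of 21.0 kcal/mol for the barrier turned out 7.7 kcal/mol too low. A single starting conformer stands behind the barrier.

How far have the two bonds changed at the transition state? GFN2-xTB yielded the bond orders, of Wiberg's kind. The optimised structure carries an N1-C2 bond order of 0.37 at the transition state and a C2-Br5 bond order of 0.52.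

What about the bond that breaks? In the reactant the computation gives C2-Br5 measuring 1.95 Å at the path's start, and the saddle point shows a C2-Br5 separation of 2.52 Å at the saddle point. The guess of 2.55 Å for C2-Br5 turned out 0.03 Å too long.

And the bond that forms? The product has N1-C2 measuring 1.52 Å at the path's product end, and the saddle point shows N1-C2 measuring 1.98 Å at the transition state. The forecast of 2.08 Å for N1-C2 proved 0.10 Å too long. The potential was trained to match ωB97M-V in def2-TZVPD.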